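The bonds to be made and broken are read off the two structures of `CC[C:2]#[N+:1][N-:5][CH:7]=[CH2:9]>>CC[C:2]1=[N:1][N:5]=[CH:7][CH2:9]1`. As drawn, from left to right, this step is a 1,5-electrocyclisation of an N-vinyl nitrile imine. C2-C9 forms between the two ends of the open chain of the reactant, `[CH2:9]=[CH:7][N-:5][N+:1]#[C:2]CC`, and no connection between atoms is gone. The reactant carries formal charges, plus on N1 and minus on N5, and the product, `CC[C:2]1=[N:1][N:5]=[CH:7][CH2:9]1`, carries none. The product is a five-membered ring with two adjacent nitrogen atoms. The ring atoms are C2, N1, N5, C7 and C9. C2-N1, a triple bond in the reactant, drops to a double bond. N5-C7 rises to a double bond, and C7-C9 drops to a single bond. At C2 stands an ethyl group, the one substituent on the chain and on the ring. C9 is the methylene end of the vinyl group in the reactant and the one saturated ring carbon in the product. A single level serves throughout, B3LYP-D3(BJ)/def2-SVP in the gas phase, for geometries and harmonic frequencies too; the two reaction energies told here are taken between the reactant and the product, each at its lowest located minimum, as the product side's energy less the reactant side's; throughout this class one molecule becomes another. The correction of this step is +1.5 kcal/mol: its reaction energy is -37.9 kcal/mol in electronic energy and -36.4 kcal/mol with zero-point energy. Every vibration keeps some energy even at absolute zero, its zero-point energy; no molecule is gained or lost here, so the correction reflects stiffer or softer vibrations, not more or fewer of them. Leaving the class aside and counting all 14,077 computed steps in which one molecule becomes another, none larger than 26 non-hydrogen atoms, the corrections have their median at 0.0 kcal/mol; -0.9 kcal/mol to +1.8 kcal/mol holds four in five; so a step of no known class is estimated by its electronic reaction energy unchanged, with 1.8 kcal/mol as the margin. Counting this class alone, 133 steps give a median correction of +1.5 kcal/mol, four in five between +1.2 kcal/mol and +1.7 kcal/mol; the step told here stands inside that range. The reaction energy with zero-point energy of a further step of this class is estimated by its electronic reaction energy plus 1.5 kcal/mol, the margin being 0.3 kcal/mol (how far that range reaches from its median); the margins told here describe the correction's spread, not the reaction energy's accuracy. Here the rule by the count of molecules leaves -37.9 kcal/mol as it stands, and the calculation gives -36.4 kcal/mol: a gap of 1.5 kcal/mol, inside that rule's margin of 1.8 kcal/mol. With the class's median, -37.9 kcal/mol plus 1.5 kcal/mol, the estimate for this step, -36.4 kcal/mol, meets the computed value to the tenth; here the class's rule comes nearer. This step's electronic reaction energy is better taken from ωB97M-V/def2-TZVP, which on the same geometries gives -49.9 kcal/mol.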